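`Fc1ccccc1[C:5]#[N+:4][S-:6].FC(F)[C:3]#[CH:8]>>Fc1ccccc1-[c:5]1[n:4][s:6][c:3](C(F)F)[cH:8]1`

`Fc1ccccc1[C:5]#[N+:4][S-:6].COC[C:3]#[CH:8]>>COC[c:3]1[s:6][n:4][c:5](-c2ccccc2F)[cH:8]1`

Taken from left to right as drawn, the one reaction is a 1,3-dipolar cycloaddition of a nitrile sulfide to an alkyne and so is the other.

One change between the two structures: the group on C3, which makes one reaction the difluoromethyl member and the other the methoxymethyl member. In the difluoromethyl member, the carbon bonded to C3 carries two fluorines and a hydrogen. In the methoxymethyl member, a methylene carbon is bonded to C3, and an oxygen links that carbon to a methyl group.

Left-hand side of each member, two molecules. One is the nitrile sulfide: C5 triply bonded to N4, S6 on N4, a plus charge on N4, a minus charge on S6, and a fluorophenyl ring on C5 with its fluorine ortho to the C5 attachment point. The other is a terminal alkyne: C3 triply bonded to C8, with the hydrogen on C8.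

Right-hand side of each member, one molecule: a five-membered ring running C5, N4, S6, C3, C8 and back to C5, drawn aromatic and carrying no formal charges.

New on the right are two bonds: C5-C8 forms and S6-C3 forms. No pair of bonded atoms comes apart. C5-N4 and C8-C3 are drawn triple on the left and as aromatic ring bonds on the right.

Position of the changed group: directly on C3 on both sides, so on an atom whose bonds change. On the right, C3 is the ring atom between S6 and C8.

Reaction energies are ranked with their signs, the more negative being the lower, and not ranked at 1.0 kcal/mol or less apart; neither the kind of energy nor the level changes: each number is an electronic reaction energy at B3LYP-D3(BJ)/def2-SVP; reactants and products keep their gas-phase structures, and the solvent model is applied to these in a single-point calculation; both reaction energies are defined alike: the difference between the separate, relaxed molecules of the two sides, with the left-hand side subtracted.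

The reaction energies in the gas phase are -84.4 kcal/mol (the difluoromethyl member) and -83.3 kcal/mol (the methoxymethyl member): the difluoromethyl member is lower in reaction energy by 1.1 kcal/mol.

In a conductor-like polarizable continuum model of acetonitrile the difluoromethyl member shows a reaction energy of -80.2 kcal/mol, the methoxymethyl member one of -79.1 kcal/mol, so that the difluoromethyl member lies 1.1 kcal/mol lower.

Subtracting the difluoromethyl member's reaction energy from the methoxymethyl member's gives the energy of a formal exchange: the methoxymethyl member's reaction forwards, the difluoromethyl member's backwards.

Between the gas phase and the conductor-like model of acetonitrile the shifts in reaction energy are +4.2 kcal/mol for the difluoromethyl member, +4.2 kcal/mol for the methoxymethyl member; the difference is +1.1 kcal/mol both times: unchanged to the tenth.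

The count for this class covers 363 pairs built from 281 reactions: the median sizes are 3.5 kcal/mol for the shift of a reaction energy and 0.4 kcal/mol for the change of a difference; in eight pairs out of ten the change stays at 1.0 kcal/mol or less; a lower member is named in the gas phase in 186 pairs; in the conductor-like model of acetonitrile that member stays lower in 168, gives way in 6, and the call is too close in 12; this pair was itself counted.

In the case of one more pair from this class, take the difference in the conductor-like model of acetonitrile to be its value in the gas phase: within 1.0 kcal/mol of that value eight times out of ten; in 168 of the 186 ranked pairs the lower member stays the same; for a single reaction energy the median shift is 3.5 kcal/mol, two times the difference's 0.4 kcal/mol or more; agreement between the two settings is counted; the accuracy of the continuum model is a separate matter.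

The rule holds exactly here: the difference is the same to the tenth at both settings; and the difluoromethyl member keeps the lower reaction energy from the gas phase to the conductor-like model of acetonitrile.

How often such an estimate holds was counted on some computed cases of the class; for further cases it may hold less often.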